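The forecaster could see the two drawn structures, the list of bonds that change, and the method that was to be used; it could see no energy, no length and no bond order. The open chain is `C/[N:3]=[C:6](C)/[C:2](N)=[CH:4]\N`. In it N3 carries a methyl group and is doubly bonded to C6, C6 carries a methyl group and is joined to C2, and C2 carries an amino group and is doubly bonded to C4, which holds a second amino group and one hydrogen. The closed species is `C[N:3]1[C:6](C)=[C:2](N)[C@@H:4]1N`. Here the two ends of the chain are joined, so N3, C6, C2 and C4 make up a ring of four atoms. C4-N3 forms. C2-C4 drops to a single bond, C2-C6 rises to a double bond, and C6-N3 drops to a single bond. C4 becomes a tetrahedral carbon.

The forecaster reasoned that closing an open chain of four atoms into a four-membered ring should be costly in energy. It reasoned that a ring so unfavourable would be reached through a transition state close to it in geometry. The forecaster thought that the amino group on C4 would stabilise the open, conjugated chain and would make the reverse opening easy. It reasoned that the closing barrier should therefore be high and the transition state late. The forecaster judged that the amino group on C2 and the methyl group on C6 would do as much for the open chain as for the ring. The forecaster held that the lone pair on N3 would have to turn toward C4, and it expected this to shorten the new bond at the transition state.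

The geometry comes first. The reacting atoms form the ring of four at the saddle point, and the calculation gives C4-N3 measuring 2.18 Å at the transition state. The closed ring has C4-N3 measuring 1.53 Å at the product end of the path. For the electronic side, the charges are IAO charges and the bond orders are of Wiberg's kind, in the IAO basis. At the saddle point the calculation gives a C4-N3 bond order of 0.40 at the transition state, and C4-N3 stands at 40% of its change in bond order. The three bonds of the chain show a C2-C4 bond order of 1.15, a C2-C6 bond order of 1.44 and a C6-N3 bond order of 1.37. The charges of the two ends are next: the calculation finds C4 with a charge of 0.02 e at the reactant end of the path and N3 with a charge of -0.35 e. The same two atoms appear as C4 with a charge of 0.09 e at the transition state and N3 with a charge of -0.36 e. As for the course of the path, the path runs in one stage.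

The energies need a convention: the level is B3LYP-D3(BJ)/def2-SVP in the gas phase and the energies are given in electronic energy, unless something else is named; a barrier is counted from the minimum at the reactant end of the path. The calculation gives a barrier of 47.3 kcal/mol in electronic energy above the minimum at the reactant end of the path at B3LYP-D3(BJ)/def2-SVP in the gas phase. For the ring against the chain it gives a reaction energy of 22.5 kcal/mol in electronic energy between the minima at the two ends of the path at B3LYP-D3(BJ)/def2-SVP in the gas phase.

The guesses can now be taken one by one. On the height of the climb, the blind forecast of 38.0 kcal/mol for the barrier in electronic energy above the minimum at the reactant end of the path at B3LYP-D3(BJ)/def2-SVP in the gas phase came out 9.3 kcal/mol too low. On the new bond, the blind forecast of 2.05 Å for C4-N3 at the transition state came out 0.13 Å too short, which counts as a hit. On the place of the saddle point along the path, the blind forecast that the transition state would be late does not hold: the saddle point is early.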